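Let us put the step on the board and look at it for a while: `CC(=O)[CH:1]=[N+:7]=[N-:9].C[C:6](C)=[CH:4]C1CC1>>CC(=O)[C@H:1]1[N:7]=[N:9][C:6](C)(C)[C@H:4]1C1CC1`. The forecaster reasoned that the acetyl group on C1 would pull electron density from the diazo unit and, mistakenly, that it would make C1 the electrophilic end, which in a diazo compound is the terminal nitrogen, N9. The forecaster judged the alkene electron rich, with two methyl groups on C6 and a cyclopropyl group on C4. Electrons should therefore run from the alkene toward the diazo compound. From that flow the forecaster inferred that C1-C4 would be clearly the shorter of the two forming distances at the transition state. The forecaster argued that the two methyl groups on C6 would resist the approach of N9 and that N9-C6 would stretch further for it. The forecaster judged the pair polarized but not strongly activated, and it reasoned that the groups on C6 and C4 would push the barrier toward the upper part of its range. For the look of the saddle point, the forecaster expected a moderately exothermic step with a transition state in the central region, neither clearly early nor late.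

The step drawn here, read from left to right, is a 1,3-dipolar cycloaddition of a diazo compound to an alkene. Partner A is `CC(=O)[CH:1]=[N+:7]=[N-:9]`, which bears C1, N7 and N9, and partner B is `C[C:6](C)=[CH:4]C1CC1`, which bears C4 and C6. Now we read the drawing with our own eyes. Two bonds form, C1-C4 and N9-C6, and a five-membered ring closes. C4-C6 drops to a single bond, and C1-N7 drops to a single bond. The acetyl group stays on C1, the cyclopropyl group stays on C4, and the two methyl groups stay on C6.

With that on the board we can ask the calculation how the atoms move. The path runs in one stage. How close do the ring atoms stand at the saddle point? The optimised structure has C1-C4 measuring 2.29 Å at the transition state. The forecast of 2.20 Å for C1-C4 is 0.09 Å shorter than the calculated value and counts as a hit. Now the other new bond, for which the same structure has N9-C6 measuring 2.16 Å. The forecast of 2.55 Å for N9-C6 is 0.39 Å longer than the calculated value. The guess that C1-C4 would be clearly the shorter forming distance does not hold: it is the longer. For scale we look at the finished ring, whose two bonds come out as C1-C4 measuring 1.55 Å at the product end of the path and N9-C6 measuring 1.50 Å.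

Lengths alone leave the electrons out of it, so we turn to bond orders. By bond order is meant the Wiberg bond order in the IAO basis, by charge the IAO charge, at B3LYP-D3(BJ)/def2-SVP. For the two new bonds, the bond order of C1-C4 at the transition state, 0.34, and that of N9-C6, 0.34, are about the same. The old bonds are still there in the same structure, with C1-N7 with a bond order of 1.22 at the transition state, C4-C6 with a bond order of 1.46 and N7-N9 with a bond order of 2.24. Put as a share of the way from one end of the path to the other, C1-C4 stands at 35% of its change in bond order, and N9-C6 stands at 36% of its change in bond order. On average the two forming bonds stand at 36% of their change in bond order, with a synchronicity of 0.99 at the transition state. The blind forecast that the transition state would be central does not hold: the saddle point is early.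

Now the orbitals of the two partners. Partner A has the HOMO of partner A at -6.9 eV at B3LYP-D3(BJ)/def2-SVP and the LUMO of partner A at -2.2 eV at B3LYP-D3(BJ)/def2-SVP. Partner B has the HOMO of partner B at -6.0 eV at B3LYP-D3(BJ)/def2-SVP and the LUMO of partner B at 0.6 eV at B3LYP-D3(BJ)/def2-SVP. The gap from the HOMO of partner A to the LUMO of partner B at B3LYP-D3(BJ)/def2-SVP, 7.5 eV, is larger than the gap from the HOMO of partner B to the LUMO of partner A at B3LYP-D3(BJ)/def2-SVP, 3.8 eV. Which way does charge go at the saddle point? In the calculation, partner B has given up 0.04 e of charge at the transition state, and partner A has taken up 0.04 e of charge at the transition state.

We come to energies now, and we need the ground rules on the board for them: the level is ωB97M-V/def2-TZVP//B3LYP-D3(BJ)/def2-SVP in the gas phase, the energies are given in electronic energy and a barrier is counted from the separated molecules, unless something else is named. What does it cost to bring each partner into the shape it has at the saddle point? The electronic distortion energy of partner A at B3LYP-D3(BJ)/def2-SVP in the gas phase, 25.5 kcal/mol, is larger than that of partner B, 11.4 kcal/mol. Once the two meet, there is an electronic interaction energy of -20.3 kcal/mol between the two distorted partners at the transition state at B3LYP-D3(BJ)/def2-SVP in the gas phase. The whole step comes out with a reaction energy of -31.6 kcal/mol between the separate, relaxed molecules of the two sides, in electronic energy at ωB97M-V/def2-TZVP//B3LYP-D3(BJ)/def2-SVP in the gas phase. Continuum media can be written on the board as well. Going from the gas phase to the SMD (solvation model based on density) continuum model of toluene at B3LYP-D3(BJ)/def2-SVP, in electronic energy, raises the barrier, counted from the separated molecules, by 1.5 kcal/mol. Going from the gas phase to the SMD (solvation model based on density) continuum model of acetonitrile at B3LYP-D3(BJ)/def2-SVP, in electronic energy, raises the barrier, counted from the separated molecules, by 1.7 kcal/mol. That leaves the climb itself, taken across the functionals. On the geometries optimised at B3LYP-D3(BJ)/def2-SVP, the saddle point's and those of the minima on both sides, the barrier in electronic energy above the separated molecules in the gas phase comes to 16.7 kcal/mol at B3LYP-D3(BJ)/def2-SVP, 19.8 kcal/mol at M06-2X/6-311+G(d,p), 23.4 kcal/mol at M06-2X/def2-TZVP, 16.6 kcal/mol at PBE0-D3(BJ)/def2-SVP and 21.0 kcal/mol at ωB97M-V/def2-TZVP. The blind forecast of 17.0 kcal/mol for the barrier in electronic energy above the separated molecules at ωB97M-V/def2-TZVP//B3LYP-D3(BJ)/def2-SVP in the gas phase lies 4.0 kcal/mol under the calculated value.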